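Note to self, starting with the groups at the reacting atoms, straight from the drawing: `N#C[C:8]1=[CH:6][CH:9]=[CH:4]C1.COC[C:3](C)=[S:2]>>COC[C@@:3]1(C)[C@H:4]2C[C@:8](C#N)([CH:6]=[CH:9]2)[S:2]1`. As drawn, from left to right, this step is a hetero-Diels-Alder reaction of a diene with a thiocarbonyl compound. On the left, the diene is a five-membered carbon ring. Its double bonds are C6-C8 and C4-C9, with C9-C6 as the single bond between them, and a ring methylene links the ends C4 and C8. C8 carries the cyano group, and C4 carries a hydrogen. The thiocarbonyl partner is an open-chain molecule: C3 is double-bonded to S2 and carries a methyl group and a methoxymethyl group. On the right stands one molecule, a bridged bicycle. C4-C3 forms and C8-S2 forms, closing a six-membered ring of C3, C4, C9, C6, C8 and S2, and the ring methylene now bridges C4 and C8 across it. C3-S2 drops to a single bond. C4-C9 drops to a single bond. C6-C8 drops to a single bond. C9-C6 rises to a double bond. In the product, C8 holds S2, the cyano group, C6 and the methylene, and C3 holds S2, C4 and its two groups. C3, C4 and C8 are drawn as stereocentres. Each reaction energy is taken between the separate, relaxed molecules of the two sides; the two levels differ in how the energy is computed, not in the structures: the geometries are those of B3LYP-D3(BJ)/def2-SVP; all energies are electronic energies in the gas phase. This step's reaction energy reads -22.6 kcal/mol at M06-2X/def2-TZVP and -25.8 kcal/mol at ωB97M-V/def2-TZVP, a shift of -3.2 kcal/mol. For this class (160 counted steps), the median shift is -2.8 kcal/mol, with eight of ten between -4.3 kcal/mol and -1.4 kcal/mol; this step is not among those counted; it lies inside that span. For a further step of this class, take 2.8 kcal/mol off its reaction energy at M06-2X/def2-TZVP to estimate the one at ωB97M-V/def2-TZVP, with a margin of 1.5 kcal/mol, as far as that span reaches from the median; what the margin covers is the shift's spread among the counted steps, not the error of either level; in this class the margin exceeds half of the median shift (1.5 kcal/mol against 2.8 kcal/mol): eight of ten counted steps shift the same way, by anything from -4.3 kcal/mol to -1.4 kcal/mol, so the rule gives the direction rather than the size. Worked on this step, -22.6 kcal/mol less 2.8 kcal/mol makes -25.4 kcal/mol, against -25.8 kcal/mol at ωB97M-V/def2-TZVP; the difference, 0.4 kcal/mol, is inside the margin; without the median shift the two values lie 3.2 kcal/mol apart.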